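Here is the question for today: how does a ring nitrogen hand over its hydrogen while the oxygen on the neighbouring carbon picks one up, with a single water molecule as the relay? Look at the step as drawn: `CC(C)(C)c1c[nH:2][c:8](=[O:7])cn1.[OH2:5]>>CC(C)(C)c1c[n:2][c:8]([OH:7])cn1.[OH2:5]`. The step drawn here, read from left to right, is a tautomerisation by a 1,3-proton shift over one relay molecule. Partner A is `CC(C)(C)c1c[nH:2][c:8](=[O:7])cn1`, which bears N2, H2, O7 and C8, and partner B is `[OH2:5]`, which bears O5 and H5.

Now read the drawing. The ring has six atoms, two of them nitrogen. N2 carries H2 and is bonded to C8, and C8 carries O7 as a carbonyl oxygen. The tert-butyl group stands on the ring carbon opposite C8. On the right of the arrow, N2 has lost its hydrogen, O7 carries the former H5, and the water holds the former H2 on O5. What has to change? Two bonds form, H2-O5 and O7-H5, and two break, H2-N2 and O5-H5. C8-O7 drops to a single bond. Does one hydrogen move while the other waits, or do both travel at once? And what does the passage cost?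

Take the breaking bonds as your yardstick. They begin with an H2-N2 distance of 1.03 Å at the reactant end of the path and an O5-H5 distance of 0.99 Å. The optimised saddle point has 1.18 Å for H2-O5 and 1.28 Å for O7-H5 and 1.34 Å for H2-N2 and 1.17 Å for O5-H5 at the transition state.

Before you judge progress, note that the bond orders are of Wiberg's kind, in the IAO basis and the charges are IAO charges. How far has each bond come? Around H2, H2-O5 has made 56% of its change in bond order at the transition state, and H2-N2 has made 55% of its change in bond order. Around H5, O7-H5 has made 45% of its change in bond order, and O5-H5 has made 44% of its change in bond order. And the carbonyl bond? The saddle point carries a C8-O7 bond order of 1.29. Where does this structure lie between the two ends? The four forming and breaking bonds have made 50% of their change in bond order on average, and this is a central transition state. The path has a synchronicity of 0.93 at the transition state.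

So, does one hydrogen wait for the other? Along the path O7-H5 and O5-H5 change together, and along the path the bonds change in one stage.

Now the cost, and one convention: energies are given in electronic energy at B3LYP-D3(BJ)/ma-def2-SVP (with p functions on hydrogen) in a conductor-like polarizable continuum model of water, unless something else is named, and a barrier is counted from the complex of the two partners; the geometries were optimised in that medium too. How high is the climb? The calculation gives a barrier above the complex of the two partners, in electronic energy at B3LYP-D3(BJ)/ma-def2-SVP (with p functions on hydrogen) in a conductor-like polarizable continuum model of water that comes to 15.3 kcal/mol.

What does it take to bend each partner into shape? The electronic distortion energy of partner A at B3LYP-D3(BJ)/ma-def2-SVP (with p functions on hydrogen) in a conductor-like polarizable continuum model of water, 34.8 kcal/mol, is larger than that of partner B, 16.9 kcal/mol. Against that stands an electronic interaction energy of -40.6 kcal/mol between the two distorted partners at the transition state at B3LYP-D3(BJ)/ma-def2-SVP (with p functions on hydrogen) in a conductor-like polarizable continuum model of water. Which pairing of frontier orbitals lies closer? The gap from the HOMO of partner B to the LUMO of partner A, 6.8 eV, is smaller than the gap from the HOMO of partner A to the LUMO of partner B, 7.7 eV.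

And where does the step end? The path closes with a reaction energy between the minima at the two ends of the path, in electronic energy at B3LYP-D3(BJ)/ma-def2-SVP (with p functions on hydrogen) in a conductor-like polarizable continuum model of water that comes to 3.4 kcal/mol.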